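`C[C:3]1=[C:5](c2cccc(F)c2)[C@@H:9]2CC[C@H:1]1[C:2]2=[O:7]>>C[C:3]1=[CH:1]CC[CH:9]=[C:5]1c1cccc(F)c1.[C-:2]#[O+:7]`

`C[C:3]1=[C:5](Cl)[C@@H:9]2CC[C@H:1]1[C:2]2=[O:7]>>C[C:3]1=[CH:1]CC[CH:9]=[C:5]1Cl.[C-:2]#[O+:7]`

The two reactions drawn here belong to one class: read from left to right, each is a cheletropic loss of carbon monoxide from a cyclic ketone to a diene.

The 3-fluorophenyl member and the chloro member share one skeleton: a six-membered carbon ring of C1, C3, C5, C9 and two methylene carbons, with the carbonyl carbon C2 spanning C1 and C9 as a one-atom bridge. C1 and C9 are the two bridgehead carbons, each carrying one hydrogen. C3 and C5 are joined by the double bond of the ring, and C3 carries a methyl group. Two bonds break, C9-C2 and C1-C2, and these are the two bonds that tie the bridge to the ring. Within the ring, C9-C5 rises to a double bond, C3-C1 rises to a double bond, and C5-C3 drops to a single bond. The one group that is changed stands on C5: the 3-fluorophenyl member has a 3-fluorophenyl ring bonded there through a ring carbon, and the chloro member has a chlorine atom. C5 is bonded directly to C9, an atom that loses its bond to C2, and C5 keeps its three neighbours. C2 and O7 leave as carbon monoxide, with their bond drawn triple. The other product is a cyclohexadiene that keeps the methyl group on C3 and the changed group on C5.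

Every barrier below is an electronic energy in the gas phase; both levels use one set of geometries, optimised at B3LYP-D3(BJ)/def2-SVP; the zero of both barriers is the reactant at its lowest located minimum; a gap is called only where it is larger than 1.0 kcal/mol.

The 3-fluorophenyl member comes to a barrier of 37.0 kcal/mol at M06-2X/def2-TZVP, the chloro member to one of 35.9 kcal/mol; between the two lies a gap of 1.1 kcal/mol, the chloro member being the lower.

At ωB97M-V/def2-TZVP the barrier is 39.3 kcal/mol for the 3-fluorophenyl member and 38.5 kcal/mol for the chloro member: 0.8 kcal/mol apart, and so too close to call.

The 3-fluorophenyl member's barrier moves by +2.3 kcal/mol from M06-2X/def2-TZVP to ωB97M-V/def2-TZVP, the chloro member's by +2.6 kcal/mol: the gap (the chloro member's barrier less the 3-fluorophenyl member's) goes from -1.1 kcal/mol to -0.8 kcal/mol and so moves by 0.3 kcal/mol.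

Across 320 counted pairs of 264 reactions in this class, a single barrier moves by a median of 2.4 kcal/mol, the gap of a pair by a median of 0.2 kcal/mol, signs left aside; eight of ten gaps stay within 0.4 kcal/mol; 144 of the pairs have a gap that is called at M06-2X/def2-TZVP: at ωB97M-V/def2-TZVP the order is kept in 123 of these, turned round in none and too close to call in 21; this pair is among those counted.

With a further pair of the class in view, the gap at M06-2X/def2-TZVP carries over to ωB97M-V/def2-TZVP as it is, within 0.4 kcal/mol in eight cases of ten; the barriers themselves move at least twice as far: 2.4 kcal/mol in the median against 0.2 kcal/mol; how true either level is lies outside these numbers.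

With 0.3 kcal/mol, the move of this pair's gap lies within the allowance of 0.4 kcal/mol; and the order that is called at M06-2X/def2-TZVP cannot be called at ωB97M-V/def2-TZVP.

How often such an estimate holds was counted on some computed cases of the class; for further cases it may hold less often.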